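Two bonds have to break in `COC[C:1]1=[C:7](Cl)[C:5](=O)[C:9](=[O:2])[N:4]1C>>COC/[C:1]([C:7](Cl)=[C:5]=O)=[N:4]\C.[C-:9]#[O+:2]`, N4-C9 and C9-C5, and no bond between atoms that were apart has to be made. As drawn, from left to right, this step is a loss of carbon monoxide from a pyrrole-2,3-dione to an imidoylketene.

The reactant `COC[C:1]1=[C:7](Cl)[C:5](=O)[C:9](=[O:2])[N:4]1C` is a five-membered ring. Read round from the nitrogen, its ring atoms are N4, C9, C5, C7 and C1. N4 carries a methyl group, C1 the methoxymethyl group and C7 the chlorine. C9 and C5 each carry a carbonyl oxygen, the one on C9 being O2, and these two carbonyl carbons are bonded to each other. C1 and C7 share the carbon-carbon double bond of the ring.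

Both breaking bonds end at C9. That atom leaves the ring with O2 and comes off as `[C-:9]#[O+:2]`, drawn with a triple bond, a formal negative charge on C9 and a formal positive charge on O2. What stays behind is the open chain `C/[N:4]=[C:1](\COC)[C:7](Cl)=[C:5]=O`, in which the atoms run C5, C7, C1, N4. The methyl group remains on N4, the methoxymethyl group on C1 and the chlorine on C7, and C5 keeps its oxygen. In this chain N4-C1 rises to a double bond, C5-C7 rises to a double bond and C7-C1 drops to a single bond.

The drawing says which atoms part company. It leaves open what the path looks like between the two ends. From here on, unless the sentence names something else, read every energy as electronic energy at B3LYP-D3(BJ)/def2-SVP in the gas phase and every barrier as measured from the minimum at the reactant end of the path. Likewise, by bond order is meant the Wiberg bond order in the IAO basis. The path runs in one stage. What lengths do N4-C9 and C9-C5 take on the way up? Once 25% of the stretch of the path in which the bonds change lies behind, the electronic energy at B3LYP-D3(BJ)/def2-SVP in the gas phase has come to 30.9 kcal/mol above the minimum at the reactant end of the path; N4-C9 measures 1.63 Å (bond order 0.83), C9-C5 measures 1.91 Å (0.64).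

The summit of the path comes next. Where does the transition state lie? The transition state comes at 63% of the stretch of the path in which the bonds change. Judged by how far the bond changes have come at the transition state, 78% on average (under 40% early, over 60% late), the transition state is late; the per cent of the stretch says where it lies on the way, which is another measure.

How high does that summit stand above the ring? The climb to it comes out as a barrier that comes to 51.8 kcal/mol above the minimum at the reactant end of the path, in electronic energy at B3LYP-D3(BJ)/def2-SVP in the gas phase. Beside it stands a barrier that comes to 49.3 kcal/mol above the minimum at the reactant end of the path, in electronic energy at ωB97M-V/def2-TZVP//B3LYP-D3(BJ)/def2-SVP in the gas phase.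

What do N4-C9 and C9-C5 look like beyond the transition state? Once 75% of the stretch of the path in which the bonds change lies behind, the electronic energy at B3LYP-D3(BJ)/def2-SVP in the gas phase has come to 51.2 kcal/mol above the minimum at the reactant end of the path; N4-C9 measures 2.29 Å (bond order 0.19), C9-C5 measures 2.50 Å (0.11). The path goes on beyond the point at 75% of that stretch: the energy there is still 6.8 kcal/mol above the minimum at the product end of the path. The step has a reaction energy that comes to 44.4 kcal/mol between the minima at the two ends of the path, in electronic energy at B3LYP-D3(BJ)/def2-SVP in the gas phase. This step's reaction energy is better taken from ωB97M-V/def2-TZVP, which on the same geometries gives +36.3 kcal/mol.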